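The ring of atoms in which the bonds change has five members, and the drawing shows where they come from: `COC/[CH:3]=[N+:2]1/CCC(=O)[N-:4]1.C[N:1]=[CH2:5]>>COC[C@H:3]1[N:2]2CCC(=O)[N:4]2[N:1](C)[CH2:5]1`. C3, N2 and N4 belong to `COC/[CH:3]=[N+:2]1/CCC(=O)[N-:4]1`; N1 and C5 belong to `[CH2:5]=[N:1]C`. In the first molecule C3 carries the methoxymethyl group and a double bond to N2, which bears the positive charge. N4, bonded to N2, bears the negative charge and sits next to the carbonyl group. The second molecule is an imine with a methyl group on N1 and a methylene end at C5. Two bonds form, C3-C5 and N4-N1. C3-N2 and C5-N1 each drop to a single bond. The transition state in the calculation is the exo one.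

As drawn, from left to right, this step is a 1,3-dipolar cycloaddition of an azomethine imine to an imine. This way round is one of two ways in which these two partners could add; calculation alone does not settle which way such partners take in an experiment.

Before I plan anything around this step, I want its barrier, and that word can stand for several figures. How high is the climb? Counted from where? How far does the figure move with the method, and with the medium?

The ground rules come before any figure: unless something else is named, barriers are counted from the separated molecules and given in electronic energy, in the gas phase, at ωB97M-V/def2-TZVP//B3LYP-D3(BJ)/def2-SVP. On those terms the step carries a 17.6 kcal/mol barrier at ωB97M-V/def2-TZVP//B3LYP-D3(BJ)/def2-SVP in the gas phase, in electronic energy, above the separated molecules.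

The two partners also form a complex, and that minimum is a starting point of its own. The same saddle point carries a 23.5 kcal/mol barrier at ωB97M-V/def2-TZVP//B3LYP-D3(BJ)/def2-SVP in the gas phase, in electronic energy, above the complex of the two partners. The two starting points can also be set side by side at the level that produced the structures. Counted from the complex of the two partners the barrier in electronic energy at B3LYP-D3(BJ)/def2-SVP in the gas phase is 8.7 kcal/mol higher than counted from the separated molecules. The depth of the complex is no sharp number here: in a double-zeta basis close partners borrow each other's basis functions, and that lowers both the complex and the transition state by a few kcal/mol against the separated molecules.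

Now keep the structures and change only the method. One set of structures, the saddle point and the minima on both sides as optimised at B3LYP-D3(BJ)/def2-SVP, gives a barrier in electronic energy above the separated molecules in the gas phase of 11.2 kcal/mol at B3LYP-D3(BJ)/def2-SVP, 14.7 kcal/mol at PBE0-D3(BJ)/def2-TZVP, 13.0 kcal/mol at ωB97X-D/def2-SVP, 18.7 kcal/mol at ωB97X-D/def2-TZVP and 17.6 kcal/mol at ωB97M-V/def2-TZVP.

How far does each method move the figure from the level behind the geometries? Set against B3LYP-D3(BJ)/def2-SVP, PBE0-D3(BJ)/def2-TZVP//B3LYP-D3(BJ)/def2-SVP raises the barrier, counted from the separated molecules, by 3.5 kcal/mol; both barriers are in electronic energy in the gas phase. The next two comparisons share one functional and differ in the basis set. Set against B3LYP-D3(BJ)/def2-SVP, ωB97X-D/def2-SVP//B3LYP-D3(BJ)/def2-SVP raises the barrier, counted from the separated molecules, by 1.8 kcal/mol; both barriers are in electronic energy in the gas phase. Set against B3LYP-D3(BJ)/def2-SVP, ωB97X-D/def2-TZVP//B3LYP-D3(BJ)/def2-SVP raises the barrier, counted from the separated molecules, by 7.5 kcal/mol; both barriers are in electronic energy in the gas phase.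

Last comes the medium, with two solvents and two continuum models for each. At B3LYP-D3(BJ)/def2-SVP, in electronic energy, a conductor-like polarizable continuum model of acetonitrile in place of the gas phase raises the barrier, counted from the separated molecules, by 5.0 kcal/mol, and at B3LYP-D3(BJ)/def2-SVP, in electronic energy, the SMD (solvation model based on density) continuum model of acetonitrile in place of the gas phase raises the barrier, counted from the separated molecules, by 3.9 kcal/mol. At B3LYP-D3(BJ)/def2-SVP, in electronic energy, a conductor-like polarizable continuum model of toluene in place of the gas phase raises the barrier, counted from the separated molecules, by 2.7 kcal/mol, and at B3LYP-D3(BJ)/def2-SVP, in electronic energy, the SMD (solvation model based on density) continuum model of toluene in place of the gas phase raises the barrier, counted from the separated molecules, by 1.9 kcal/mol.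

Where does the step lead? The product holds two five-membered rings that share the N2-N4 bond. The step shows a reaction energy of -6.1 kcal/mol at B3LYP-D3(BJ)/def2-SVP in the gas phase, in electronic energy, between the minima at the two ends of the path. It also shows a reaction energy of -9.4 kcal/mol at ωB97M-V/def2-TZVP//B3LYP-D3(BJ)/def2-SVP in the gas phase, in electronic energy, between the minima at the two ends of the path.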